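Start with what sits on the reacting atoms in `C1CC1[C@@H:9]([CH2:6][CH:4]=[CH2:5])[CH:3]=[CH2:7]>>C1CC1/[CH:9]=[CH:3]\[CH2:7][CH2:5][CH:4]=[CH2:6]`. C9 is the carbon to watch: it carries a hydrogen, a cyclopropyl ring of three carbons, a vinyl group made of C3 and C7, and an allyl group that runs from C6 through C4 to C5. Does the cyclopropyl ring take part? As drawn, it comes through the step intact, standing on C9 in the reactant and on C9 in the product. What do you notice at the ends of the two unsaturated arms? C7 and C5 are both terminal methylene carbons, each in a double bond, and C6 is a methylene group between C9 and C4.

Now trace the chain yourself: C7, C3, C9, C6, C4, C5. You have six carbons in a row, with a double bond at each end and C6-C9 as the single bond in the middle. Which bonds have to change to reach the product? Compare the two sides. In the product C7 is bonded to C5, a link the reactant does not have, so C5-C7 forms. C9 and C6 are bonded in the reactant and apart in the product, so C6-C9 breaks. One bond forms, one breaks, and the double bonds shift along the chain.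

What becomes of C9? In the reactant it is a stereocentre with four different groups; in the product it is an alkene carbon bearing the cyclopropyl ring and a hydrogen. The product is drawn with the cyclopropyl ring and C7 cis across C9-C3, and C4 and C6 make up a terminal alkene at the other end of the chain. At the saddle point the reacting atoms form a ring of six atoms, a boat. How high is this pass? Each number in a solvent rests on single points at the gas-phase geometries, in electronic energy at B3LYP-D3(BJ)/def2-SVP, and is set against the gas phase; the barrier is counted from the minimum at the reactant end of the path; up to 0.5 kcal/mol counts as about the same. For this step the calculation finds a barrier of 39.4 kcal/mol in the gas phase. In acetonitrile the conductor-like model lowers the barrier by 0.2 kcal/mol and SMD lowers it by 0.7 kcal/mol: the first counts as about the same as in the gas phase. In toluene the conductor-like model lowers the barrier by 0.1 kcal/mol and SMD lowers it by 0.5 kcal/mol: both count as about the same as in the gas phase. In the conductor-like model the barrier comes out about the same in acetonitrile and in toluene: 0.1 kcal/mol apart. By charge is meant the IAO charge. The labelled atoms are C3, C4, C5, C6, C7 and C9, the carbons of the chain you traced: C5-C7 forms, C6-C9 breaks, C4-C6 rises to a double bond, C9-C3 rises to a double bond, C5-C4 drops to a single bond and C3-C7 drops to a single bond. Signs aside, the labelled atoms bear about as much charge at the transition state as at the reactant end of the path. Of every 100 steps computed alike whose labelled atoms bear about as much charge, signs aside, at the transition state, acetonitrile in the conductor-like model lowers the barrier in 51, leaves it about the same in 33 and raises it in 16: this step is one of the 33 with about the same barrier; in SMD acetonitrile lowers this step's barrier. On the same geometries the more reliable ωB97M-V/def2-TZVP gives this step a gas-phase barrier of 47.4 kcal/mol.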